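The ring in which the bonds change at the saddle point holds five atoms, three nitrogens from an azide and two carbons from an alkene, and the reaction as drawn is `CC[N:5]=[N+:1]=[N-:7].CC[C:4](C)=[CH2:8]>>CC[N:5]1[N:1]=[N:7][C@@:4](C)(CC)[CH2:8]1`. In the azide `CC[N:5]=[N+:1]=[N-:7]` the chain runs N5, N1, N7: N5 carries the ethyl group, N1 is the middle atom with a formal positive charge, and N7 is the terminal atom with a formal negative charge. The alkene `[CH2:8]=[C:4](C)CC` has its double bond between C8, a methylene end with two hydrogens, and C4, which carries a methyl group and an ethyl group. Reading the labels across the arrow, N5 is joined to C8 and N7 is joined to C4, so the nitrogen with the ethyl group meets the methylene end and the terminal nitrogen meets the carbon with the two alkyl groups. Two new bonds therefore close the ring, one at each end of the azide chain. C8-C4 drops to a single bond, and N5-N1 drops to a single bond as well. N1-N7 is drawn as a double bond on both sides of the arrow.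

The product `CC[N:5]1[CH2:8][C@:4](C)(CC)[N:7]=[N:1]1` carries no formal charges, and its ring of five atoms runs N5, N1, N7, C4, C8 and back to N5. In it C8 is a methylene group between N5 and C4. C4 is a stereocentre with four different groups: methyl, ethyl, N7 and C8. No atom leaves and no hydrogen moves: all atoms of both partners stand in the product. All of these changes belong to one reaction step.

No structure was relaxed in a solvent: each number there rests on single points at the gas-phase geometries and is set against the gas phase; energies are electronic, at B3LYP-D3(BJ)/def2-SVP, the barrier counted from the complex of the two partners; 0.5 kcal/mol or less counts as about the same. For this step the calculation gives a barrier of 19.5 kcal/mol in the gas phase. Acetonitrile raises the barrier by 0.6 kcal/mol in the conductor-like model and raises it by 0.1 kcal/mol in SMD: the second counts as about the same as in the gas phase. Toluene raises the barrier by 0.4 kcal/mol in the conductor-like model and lowers it by 0.3 kcal/mol in SMD: both count as about the same as in the gas phase. Acetonitrile and toluene leave the barrier about where the other does, 0.2 kcal/mol apart, both in the conductor-like model. The charges are IAO charges. The labelled atoms are the nitrogens N5, N1 and N7 of the azide and the carbons C4 and C8 of the alkene; at them N5-C8 and N7-C4 form, and N5-N1 and C8-C4 each drop to a single bond. Signs aside, the labelled atoms bear 0.35 e less charge at the transition state than at the reactant end of the path. Of every 100 steps computed alike whose labelled atoms bear over 0.10 e less charge, signs aside, at the transition state, acetonitrile in the conductor-like model lowers the barrier in 31, leaves it about the same in 38 and raises it in 31: this step is one of the 31 with the higher barrier; in SMD acetonitrile leaves this step's barrier about the same.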